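`O=C1C=CC(=O)[CH:2]=[C:6]1Br.FC(F)(F)[C:10](=[O:3])[O:8][OH:9]`

The bonds to make are C6-O9, C2-O9 and H9-O3, and the bonds to break are O9-H9 and O9-O8, all in this reaction: `O=C1C=CC(=O)[CH:2]=[C:6]1Br.FC(F)(F)[C:10](=[O:3])[O:8][OH:9]>>O=C1C=CC(=O)[C@@H:2]2[C@@:6]1(Br)[O:9]2.FC(F)(F)[C:10]([OH:3])=[O:8]`.

Start on the left. `O=C1C=CC(=O)[C:6](Br)=[CH:2]1` is a six-membered ring with two carbonyl groups opposite each other and two ring double bonds. The double bond that reacts is C6-C2: C6 bears the bromine and C2 bears a hydrogen. The other ring double bond carries no label and stays as it is, and so do both ring carbonyl groups. The partner `[O:3]=[C:10]([O:8][OH:9])C(F)(F)F` has a trifluoromethyl group on C10, a carbonyl oxygen O3 on C10, and a chain running from C10 through O8 and O9 to H9.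

Now follow O9, the atom that gets handed over. C6-O9 forms and C2-O9 forms, and C6-C2 drops to a single bond. C2, C6 and O9 make a three-membered ring in `O=C1C=CC(=O)[C@:6]2(Br)[O:9][C@H:2]12`, fused to the six-membered ring, with the bromine still on C6.

O9 arrives at the ring with no hydrogen and no link to O8. O9-H9 breaks and H9-O3 forms, with H9 ending on the old carbonyl oxygen. O9-O8 breaks as well, and that leaves O8 attached to C10 alone. C10-O3 drops to a single bond and O8-C10 rises to a double bond. The two oxygens on C10 swap roles. `[O:8]=[C:10]([OH:3])C(F)(F)F` is the carboxylic acid with O8 as its carbonyl oxygen and O3 as its hydroxyl oxygen.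

Bookkeeping: three bonds form, two break, and three others change order as drawn. Net transfer: one oxygen atom goes from the peroxy partner to the ring double bond, and the hydrogen stays on the acid side.

Energies are electronic, at B3LYP-D3(BJ)/def2-SVP; the barrier is counted from the complex of the two partners; each number in a solvent rests on single points at the gas-phase geometries and is set against the gas phase; 0.5 kcal/mol or less counts as about the same.

The calculation gives the step a barrier of 22.6 kcal/mol in the gas phase.

With the conductor-like model, acetonitrile lowers the barrier by 2.8 kcal/mol; toluene lowers it by 1.5 kcal/mol.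

With SMD, acetonitrile lowers the barrier by 2.5 kcal/mol; toluene lowers it by 1.2 kcal/mol.

Which of the two continuum models is used, the conductor-like one or SMD, moves the barrier by no more than 0.5 kcal/mol for either solvent.

Charges are IAO charges.

The named atoms are C2 and C6 of the ring, C10 with O3 and O8, and O9 and H9, and the bonds that change at them are C6-O9, C2-O9, H9-O3, O9-H9, O9-O8, O8-C10, C6-C2 and C10-O3.

At the transition state the named atoms bear 0.15 e more charge, signs aside, than at the reactant end of the path.

Of every 100 steps computed alike whose named atoms bear over 0.10 e more charge, signs aside, at the transition state, acetonitrile in the conductor-like model lowers the barrier in 62, leaves it about the same in 21 and raises it in 17: this step is one of the 62 with the lower barrier; in SMD acetonitrile lowers this step's barrier.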